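In `FC(F)[N+:9]([B-:3](F)(F)[CH2:6][CH:7]=[CH2:8])=[CH2:2]>>FC(F)[N:9]([B:3](F)F)[CH2:2][CH2:8][CH:7]=[CH2:6]`, the bond to be made is C8-C2 and the bond to be broken is C6-B3. As drawn, from left to right, this step is a transfer of the allyl group from boron to the imine carbon within the adduct of an allylborane with an imine, over a ring of six, giving an aminoborane. The reactant is a single molecule in which B3 and N9 are bonded to each other, B3 with a formal negative charge and N9 with a formal positive charge. B3 also bears two fluorines and the allyl group, attached through its methylene carbon C6. N9 also bears a difluoromethyl group and a double bond to C2, a methylene end with two hydrogens. In the allyl group, C7 carries one hydrogen and stands between C6 and the terminal methylene C8, to which it is double-bonded. The chain C2, N9, B3, C6, C7, C8 has six atoms, and its two carbon ends, C2 and C8, are the atoms that join. At the saddle point the reacting atoms form a ring of six in a boat shape. In the product, C8-C7 drops to a single bond, C7-C6 rises to a double bond and N9-C2 drops to a single bond. C2 is now a methylene between N9 and C8, C6 is the terminal alkene carbon, and B3 and N9 carry no formal charge, with B3 bonded to three atoms. Gas phase, electronic energies, barriers from the reactant at its lowest located minimum; the geometries come from B3LYP-D3(BJ)/def2-SVP. -1.8 kcal/mol: by so much this step's barrier moves from B3LYP/def2-SVP, 6.8 kcal/mol, to B3LYP-D3(BJ)/def2-SVP, 5.0 kcal/mol. The 192 steps of its class computed alike show -1.5 kcal/mol in the median for that change, eight of ten between -2.7 kcal/mol and -0.6 kcal/mol: this step lies inside that span. The class's median added to the barrier at B3LYP/def2-SVP estimates the barrier at B3LYP-D3(BJ)/def2-SVP for a next step computed alike, 1.2 kcal/mol being the allowance: among the steps counted the allowance covered eight of ten or more. This step's own barriers, 6.8 kcal/mol at B3LYP/def2-SVP and 5.0 kcal/mol at B3LYP-D3(BJ)/def2-SVP, differ by 1.8 kcal/mol; the sum with the median, 5.3 kcal/mol, is 0.3 kcal/mol off, within the allowance. This step belongs to the 192 steps counted.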